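Every bond stays in place across this step, and start and end are drawn alike: `COc1c(OC2CCCC2)cc([C@@H]2[CH2:6][N:2]([C:3](=[O:4])[CH:1](C)C)[CH2:5]C2)cc1`. A five-membered ring holds N2, with C5 and C6 as its ring neighbours. C6 is bonded to the ring carbon that carries the benzene ring, and that benzene ring bears a methoxy group and a cyclopentyloxy group. N2 is also bonded to the carbonyl carbon C3, which carries O4 and, through C1, an isopropyl group. What moves? The motion is a turn around the bond from carbon to nitrogen in a tertiary amide. And what changes sides? C5 and C6 trade places: C5 is on the side of O4 at the outset, C6 at the finish. Energies and coordinates were computed with OrbMol v2, which is a neural network potential.

The forecast came first, made from the drawing, the kind of step and a note on the starting form, with no number in view. The forecaster took the partial double bond between C3 and N2 as the moving part and reasoned that turning it cut the donation of the nitrogen lone pair into the carbonyl, which made the barrier mostly a loss of resonance. A ring amide of this size held a fairly planar nitrogen and conjugated well, which argued for a substantial barrier, while the gas phase, with no polar medium to stabilise the ground state, kept the estimate moderate. The isopropyl group crowded the ring carbon beside it in the planar minimum, and the forecaster judged that twisting relieved part of that strain and trimmed the barrier a little. Comparing end with start, the forecaster judged the surroundings of C6 a little more hindered, but with the aryl group remote and the ring free to pucker, it looked for only a tiny preference, with the end slightly lower. At the saddle point, it reasoned, the nitrogen pyramidalised and lost conjugation, and C3-N2 stretched towards the single bond between an amine nitrogen and a carbonyl carbon.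

Now for the calculation. Barriers start from the starting minimum, in gas-phase electronic energy. The computation gives a barrier of 15.1 kcal/mol and 13.7 kcal/mol for the reverse step. The barrier is that of a single starting conformer. The second minimum sits 1.4 kcal/mol above the first. For the barrier the forecast was 15.5 kcal/mol, 0.4 kcal/mol too high. For the end minus the start the guess was -0.2 kcal/mol, 1.6 kcal/mol too low. OrbMol v2 stands in for ωB97M-V in def2-TZVPD. How far does the axis stretch? At the top C3-N2 measures 1.44 Å; it is 1.36 Å at the outset and 1.36 Å at the finish. The guess for the axis at the transition state, 1.45 Å, proved 0.01 Å too long. What does the nitrogen do meanwhile? At the outset the sum of the three bond angles at N2 is 359°, at the top about 335°, at the finish 359°. At the top both groups on N2 lean toward O4, one on each face of the carbonyl plane. The dihedral angle O4-C3-N2-C5 reads 62° at the top, against about 0° at the outset and about 170° at the finish. At the top the torsion angle O4-C3-N2-C6 comes to -63°; it is about -170° at the outset and about 0° at the finish. And the carbonyl carbon's other bonds? C3-O4 is 1.23 Å at the outset, 1.21 Å at the top and 1.23 Å at the finish. C3-C1 is 1.53 Å at the outset, 1.51 Å at the top and 1.53 Å at the finish. Just one of the two paths over the top was followed.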